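`COC(=O)c1ccc([CH2:3][S:5][S@@:2](C)=[O:4])cc1`

Start with the bonds that have to be made and broken, H3-O4, H3-C3 and S5-S2, and read them off `COC(=O)c1ccc([CH2:3][S:5][S@@:2](C)=[O:4])cc1>>COC(=O)c1ccc([CH:3]=[S:5])cc1.C[S:2][OH:4]`.

The step drawn here, read from left to right, is a syn elimination of a thiosulfinate over five centres, giving a thiocarbonyl compound and a sulfenic acid.

What do you have on the left? One molecule, the thiosulfinate `COC(=O)c1ccc([CH2:3][S:5][S@@:2](C)=[O:4])cc1`. Its benzene ring carries a methyl ester group, and para to that group stands C3, a carbon with two hydrogens, one of them H3. C3 is bonded to S5, and S5 is bonded to S2. What does S2 carry? A methyl group and O4, drawn with a double bond, and the drawing gives S2 a fixed configuration.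

What do you have on the right? Two molecules: the thiocarbonyl compound `COC(=O)c1ccc([CH:3]=[S:5])cc1` and the sulfenic acid `C[S:2][OH:4]`. Which bond is new on the product side? H3-O4 forms, and O4 now stands on S2 as a hydroxyl group. Which bonds are gone? H3-C3 breaks, and H3 passes from C3 to O4. S5-S2 breaks, and the two sulfur atoms now stand in separate molecules.

What happens to the remaining bonds between reacting atoms? C3-S5 rises to a double bond, and S2-O4 drops to a single bond. In the thiocarbonyl compound, S5 has C3 as its one neighbour. In the sulfenic acid, S2 has the methyl carbon and O4 as its two neighbours, and the drawing marks no configuration at S2. Where is the ring? At the transition state, H3, C3, S5, S2 and O4 form a ring of five atoms.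

The geometries come from B3LYP-D3(BJ)/def2-SVP and stay the same at both levels; reaction energies are differences between the separate, relaxed molecules of the two sides; electronic energies in the gas phase are used throughout.

From B3LYP-D3(BJ)/def2-SVP to B3LYP-D3(BJ)/def2-TZVP this step's reaction energy goes from 13.5 kcal/mol to 20.6 kcal/mol; that is a shift of +7.1 kcal/mol.

Over 83 counted steps of this class, the shift has its median at +7.1 kcal/mol; +5.6 kcal/mol to +8.2 kcal/mol holds eight of ten; among those counted, this step lies inside that span.

With a further step of this class in hand, the class's rule gives its reaction energy at B3LYP-D3(BJ)/def2-TZVP as the one at B3LYP-D3(BJ)/def2-SVP plus 7.1 kcal/mol, usually to within 1.5 kcal/mol, that span's farthest reach from its median; that margin is on the change of level alone.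

Worked on this step, 13.5 kcal/mol plus 7.1 kcal/mol makes 20.6 kcal/mol: the value at B3LYP-D3(BJ)/def2-TZVP, to the tenth.

How often such an estimate holds was counted on some computed cases of the class; for further cases it may hold less often.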